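Start with the groups on and next to the reacting atoms, as drawn: `C/[N:5]=[C:6](C(F)F)/[CH:3]=[C:4](/C)[O:9][C:1](C)=O>>C[N:5](/[C:6](C(F)F)=[CH:3]\[C:4](C)=[O:9])[C:1](C)=O`.

The step drawn here, read from left to right, is a 1,5-shift of an acyl group from oxygen to nitrogen.

The reactant is an enol acetate joined to an imine. C1 is the carbonyl carbon of an acetyl group, bound through O9 to C4. C4 also carries a methyl group and is double-bonded to C3, which has one hydrogen. C3 is bound to C6, and C6 bears a difluoromethyl group. N5 is double-bonded to C6 and carries a methyl group. In the product, N5 is an amide nitrogen, bonded to its methyl group, to C1 and to C6, and O9 is the ketone oxygen on C4. N5-C1 forms and O9-C1 breaks. Along the chain from N5 through C6, C3 and C4 to O9, the drawing changes at four bonds: C6-C3 rises to a double bond, C4-O9 rises to a double bond, N5-C6 drops to a single bond, and C3-C4 drops to a single bond.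

The zero of every barrier is the reactant at its lowest located minimum; one level serves throughout, B3LYP-D3(BJ)/def2-SVP, and the energies are electronic; a solvent model enters by single points alone, on the geometries optimised in the gas phase. This step's barrier is 7.1 kcal/mol in the gas phase and 6.0 kcal/mol in a conductor-like polarizable continuum model of toluene, a shift of -1.1 kcal/mol with the change of medium. Across the 155 steps counted in this class, the shifts centre on a median of -0.9 kcal/mol, with eight of ten inside -1.5 kcal/mol to -0.2 kcal/mol; this step is one of the counted; it lies within that span. For a further step that belongs to this class, its barrier in the gas phase less 0.9 kcal/mol stands for the one in the conductor-like model of toluene, in most cases within 0.7 kcal/mol, the farthest that the span runs from its median; no error of a continuum model is in that margin, only the spread of the shift; the margin of this class is larger than half of its median shift (0.7 kcal/mol against 0.9 kcal/mol): in eight of ten counted steps the barrier shifts the same way, by -1.5 kcal/mol at one end and -0.2 kcal/mol at the other. Carried out on this step, the rule gives 7.1 kcal/mol less 0.9 kcal/mol, that is 6.2 kcal/mol, beside 6.0 kcal/mol computed in the conductor-like model of toluene; the gap, 0.2 kcal/mol, lies inside the margin; the barrier in the gas phase, left as it is, lies 1.1 kcal/mol from the value computed in the conductor-like model of toluene.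

How often such an estimate holds was counted on some computed cases of the class; for further cases it may hold less often.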